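The forecaster could see the drawn structures and the bonds that change, and it could see no number of the calculation. It had no energy, no length and no charge to go on. The step it faced is `c1coc(/[CH:7]=[CH:4]/[CH:5]=[CH2:8])c1.FC(F)[CH:2]=[O:9]>>FC(F)[C@@H:2]1[C@H:7](c2ccco2)[CH:4]=[CH:5][CH2:8][O:9]1`. The step drawn here, read from left to right, is a hetero-Diels-Alder reaction of a diene with a heterodienophile. Partner A is `[CH2:8]=[CH:5]/[CH:4]=[CH:7]/c1ccco1`, which bears C4, C5, C7 and C8, and partner B is `[O:9]=[CH:2]C(F)F`, which bears C2 and O9.

What do the structures show? In partner A the furan ring is attached to C7, and C8 is a methylene end. C7 and C4 share a double bond, C5 and C8 share another, and a single bond joins C4 to C5. In partner B, C2 carries the difluoromethyl group and a hydrogen, and it is double-bonded to O9. C7-C2 forms and C8-O9 forms, so a six-membered ring closes that holds C2, C7, C4, C5, C8 and O9. C4-C5 rises to a double bond, while C7-C4, C5-C8 and C2-O9 each drop to a single bond.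

How should the two new bonds share the work? The forecaster reasoned that the difluoromethyl group would make C2 strongly electrophilic. It expected C7 reaching C2 to be the productive contact. The forecaster thought that C8-O9 would be the weaker interaction, since the carbonyl oxygen should be a poor nucleophile toward an alkene end. It reasoned that this bond would have to wait for charge to build. From the structures one would then expect C7-C2 to be substantially formed at the transition state and C8-O9 to remain a distinctly longer contact.

What should the transition state look like overall? The forecaster concluded that it would be central because one bond would be well on and the other barely begun. It reasoned that the diene would have only partly lost its conjugation at that point.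

And the height of the climb? The forecaster thought that an uncatalysed carbonyl dienophile would react sluggishly even when activated. It expected a further cost in free energy from bringing two molecules together. The forecaster concluded that these two costs would fix its figure for the barrier.

Now the calculation. The path runs in one stage. At the transition state the reacting atoms form a ring of six atoms, and the transition state is endo, with the difluoromethyl group as the reference.

How long are the new bonds at that point? Of the carbon-carbon bond, the optimised structures give C7-C2 at 1.55 Å at the product end of the path and C7-C2 at 2.12 Å at the transition state. The forecast of 2.05 Å for C7-C2 is 0.07 Å shorter than the calculated value and counts as a hit.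

The carbon-oxygen bond comes out with C8-O9 at 1.41 Å at the product end of the path and C8-O9 at 1.93 Å at the transition state. The forecast of 2.45 Å for C8-O9 is 0.52 Å longer than the calculated value.

Next, the look of the transition state, for which by bond order is meant the Wiberg bond order in the IAO basis, by charge the IAO charge, at B3LYP-D3(BJ)/def2-SVP. The bond order of C7-C2 at the transition state, 0.42, and that of C8-O9, 0.42, are about the same. The forecast that C7-C2 would be well ahead, with C8-O9 the longer contact and barely begun, does not hold. Inside partner A the saddle point has a bond order of 1.47 for C4-C5 at the transition state, a bond order of 1.33 for C7-C4 and a bond order of 1.40 for C5-C8. Inside partner B stands a bond order of 1.43 for C2-O9. The two forming bonds have made 43% of their change in bond order on average. The blind forecast that the transition state would be central holds: the transition state is central.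

Which pair of frontier orbitals lies closer? The gap from the HOMO of partner B to the LUMO of partner A at B3LYP-D3(BJ)/def2-SVP, 6.3 eV, is larger than the gap from the HOMO of partner A to the LUMO of partner B at B3LYP-D3(BJ)/def2-SVP, 3.6 eV.

And where has the charge gone? Partner A has given up 0.22 e of charge at the transition state, and partner B has taken up 0.22 e of charge at the transition state.

What remains is the energy of the step. Unless something else is named, an energy here is a free energy (harmonic, 1 M) at ωB97M-V/def2-TZVP on geometries from B3LYP-D3(BJ)/def2-SVP in the gas phase and a barrier is counted from the separated molecules. Reshaping the two molecules for the saddle point has its price: the electronic distortion energy of partner A at B3LYP-D3(BJ)/def2-SVP in the gas phase, 26.1 kcal/mol, is larger than that of partner B, 14.0 kcal/mol. Opposite these costs stands an electronic interaction energy of -23.7 kcal/mol between the two distorted partners at the transition state at B3LYP-D3(BJ)/def2-SVP in the gas phase. The step as a whole comes with a -11.1 kcal/mol reaction energy in free energy (harmonic, 1 M) between the separate, relaxed molecules of the two sides at ωB97M-V/def2-TZVP//B3LYP-D3(BJ)/def2-SVP in the gas phase. On the electronic side the calculation has a barrier of 16.5 kcal/mol in electronic energy above the separated molecules at B3LYP-D3(BJ)/def2-SVP in the gas phase. The climb itself comes out as a barrier of 35.9 kcal/mol in free energy (harmonic, 1 M) above the separated molecules at ωB97M-V/def2-TZVP//B3LYP-D3(BJ)/def2-SVP in the gas phase. The blind forecast of 29.0 kcal/mol for the barrier in free energy (harmonic, 1 M) above the separated molecules at ωB97M-V/def2-TZVP//B3LYP-D3(BJ)/def2-SVP in the gas phase lies 6.9 kcal/mol under the calculated value.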